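`C[N:3]([CH:1]=[O:9])[SiH:6](C)C`

A student asks: what happens to the barrier of this silyl shift from nitrogen to oxygen when the hydrogen on C1 is replaced by a 2-furyl ring?

Let us begin with what the drawing shows. In `C[N:3]([CH:1]=[O:9])[SiH:6](C)C>>C/[N:3]=[CH:1]/[O:9][SiH:6](C)C` the dimethylsilyl group sits on N3, which also bears a methyl group, and C1 carries O9 and a hydrogen. As drawn, Si6-O9 forms, Si6-N3 breaks, N3-C1 rises to a double bond and C1-O9 drops to a single bond. Now look at the second molecule, `C[N:3]([C:1](=[O:9])c1ccco1)[SiH:6](C)C`. It is drawn the same way, with a 2-furyl ring on C1 in place of that hydrogen. The one change therefore stands on C1, a single bond away from N3 and a single bond away from O9, the two atoms that exchange the silicon.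

What could a chemist say with only these structures in hand? The forecaster reasoned that the ring on C1 would press against the groups on N3, and that it would lose part of its conjugation with the carbonyl in the reactant. The forecaster judged that this would raise the reactant in energy. It pictured the ring delocalizing into the developing carbon-nitrogen double bond at the transition state. The forecaster concluded that both effects would lower the barrier for the 2-furyl member. It expected a small margin because the migrating silyl group would interact mainly with nitrogen and oxygen.

The level is ωB97M-V/def2-TZVP//B3LYP-D3(BJ)/def2-SVP in the gas phase and the energies are given in electronic energy, unless something else is named; a barrier is counted from the reactant at its lowest located minimum. The blind forecast that the 2-furyl member would have the lower barrier holds: the barrier in electronic energy above the reactant at its lowest located minimum at ωB97M-V/def2-TZVP//B3LYP-D3(BJ)/def2-SVP in the gas phase for the 2-furyl member, 13.7 kcal/mol, is lower than that for the hydrogen member, 17.6 kcal/mol. As for the margin, the blind forecast of 1.5 kcal/mol for the gap by which the 2-furyl member would lie below the other, both barriers taken in electronic energy above the reactant at its lowest located minimum at ωB97M-V/def2-TZVP//B3LYP-D3(BJ)/def2-SVP in the gas phase, came out 2.4 kcal/mol too small. Put from one member to the other, the barrier in electronic energy above the reactant at its lowest located minimum at ωB97M-V/def2-TZVP//B3LYP-D3(BJ)/def2-SVP in the gas phase of the 2-furyl member lies 3.9 kcal/mol below that of the hydrogen member.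

Next we can look inside the two transition states. The charges are IAO charges and the bond orders are of Wiberg's kind, in the IAO basis, at B3LYP-D3(BJ)/def2-SVP. Taking the bonds at silicon and the charges around them, the two members are about the same in the Si6-O9 distance, the Si6-N3 distance, the charge on Si6 and the charge on N3, all at the transition state. On the position along the path, the transition state is central in both members. The remaining reacting atom to inspect is the oxygen, and the calculation has O9 with a charge of -0.51 e at the transition state of the hydrogen member and O9 with a charge of -0.53 e at the transition state of the 2-furyl member.

Then we can ask where the step ends: the reaction energy in electronic energy between the separate, relaxed molecules of the two sides at ωB97M-V/def2-TZVP//B3LYP-D3(BJ)/def2-SVP in the gas phase for the hydrogen member, 2.5 kcal/mol, and that for the 2-furyl member, 2.8 kcal/mol, are about the same. Finally, for you to set beside the first pair of barriers, the barrier in electronic energy above the reactant at its lowest located minimum at B3LYP-D3(BJ)/def2-SVP in the gas phase for the hydrogen member, 20.0 kcal/mol, is higher than that for the 2-furyl member, 15.7 kcal/mol.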